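Notes on this one, starting at the reacting atoms of `Cl[C:3]#[N+:7][O-:6].FC(F)(F)Oc1ccc([C:2]#[N:9])cc1>>FC(F)(F)Oc1ccc(-[c:2]2[o:6][n:7][c:3](Cl)[n:9]2)cc1`. C3 carries a chlorine and, on its other side, N7; N7 carries O6, with the formal plus on N7 and the formal minus on O6. C2 is the cyano carbon of the other molecule. Its one substituent is a benzene ring, and the trifluoromethoxy group stands para to it on that ring. N9 is the cyano nitrogen, bonded to C2 alone.

As drawn, from left to right, this step is a 1,3-dipolar cycloaddition of a nitrile oxide to a cyano group.

The nitrile oxide is `[O-:6][N+:7]#[C:3]Cl`, the cyano compound is `[N:9]#[C:2]c1ccc(OC(F)(F)F)cc1`, and the one product is `FC(F)(F)Oc1ccc(-[c:2]2[n:9][c:3](Cl)[n:7][o:6]2)cc1`. Two bonds form: C3-N9 joins the chlorine-bearing carbon to the cyano nitrogen, and O6-C2 joins the terminal oxygen to the cyano carbon. At the saddle point the reacting atoms form a ring of five atoms. C3-N7 is drawn triple in the reactant, and so is N9-C2; on the product side each is a bond of the new ring. As drawn, that product ring has five members, two carbons, two nitrogens and one oxygen, in the sequence C2, O6, N7, C3, N9. The formal charges on N7 and O6 are gone in the product, which is drawn neutral at every atom.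

All barriers rest on electronic energies from B3LYP-D3(BJ)/def2-SVP; every structure stays as optimised in the gas phase; a solvent model changes the energy alone; barriers are heights above the separated molecules. For this step a barrier of 6.5 kcal/mol in the gas phase stands beside one of 8.9 kcal/mol in a conductor-like polarizable continuum model of toluene: the change of medium shifts the barrier by +2.4 kcal/mol. Across the 66 steps counted in this class, this change of medium moves the barrier by +2.0 kcal/mol in the median; +1.4 kcal/mol to +2.7 kcal/mol covers eight of ten steps; this step belongs to those counted and lies within that span. If a further step of this class is in question, add 2.0 kcal/mol to the value in the gas phase, and the result estimates that step's barrier in the conductor-like model of toluene; that estimate has a margin of 0.7 kcal/mol, the span's greatest distance from the median; the margin is on the shift alone, not on how true the continuum model is. For the step at hand, 6.5 kcal/mol plus 2.0 kcal/mol gives 8.5 kcal/mol; the barrier computed in the conductor-like model of toluene is 8.9 kcal/mol, so that 0.4 kcal/mol lies between the two, inside the margin; without the 2.0 kcal/mol of the rule the gap is 2.4 kcal/mol.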